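Which bonds have to be made and broken in `COC(=O)[C:2]1=[C:7](c2ccc(C#N)cc2)[CH2:1][N:9]=[N:8][CH2:4]1>>COC(=O)[C:2]([C:7](c1ccc(C#N)cc1)=[CH2:1])=[CH2:4].[N:9]#[N:8]`?

As drawn, from left to right, this step is a retro-Diels-Alder loss of dinitrogen from a 3,6-dihydropyridazine to a diene. Two bonds break, C1-N9 and C4-N8. What has to be made is bond order between atoms already joined, with no new partner for any atom. C1-C7 rises to a double bond. C2-C4 rises to a double bond. C7-C2 drops to a single bond. N8-N9 is drawn as a double bond in the reactant and as a triple bond in dinitrogen, `[N:9]#[N:8]`, which consists of N8 and N9 alone.

The reactant, `COC(=O)[C:2]1=[C:7](c2ccc(C#N)cc2)[CH2:1][N:9]=[N:8][CH2:4]1`, is a six-membered ring of four carbons and two adjacent nitrogens, N8 and N9. C1 and C4 are methylene carbons, with C1 bonded to N9 and C4 bonded to N8. C2 carries a methyl ester group through the ester's carbonyl carbon. C7 carries a phenyl ring, and that phenyl ring has a cyano group at the position para to C7. Neither C2 nor C7 bears a hydrogen. The diene, `[CH2:4]=[C:2]([C:7](=[CH2:1])c1ccc(C#N)cc1)C(=O)OC`, has a chain of four carbons in the order C1, C7, C2, C4, with methylene ends at C1 and C4.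

Every barrier here is an electronic energy at B3LYP-D3(BJ)/def2-SVP; barriers are heights above the reactant at its lowest located minimum; the geometries are those optimised in the gas phase, and a solvent model enters by single-point energies on them. For this step the calculation gives a barrier of 12.0 kcal/mol in a conductor-like polarizable continuum model of acetonitrile and of 12.8 kcal/mol in the SMD (solvation model based on density) continuum model of acetonitrile; the shift with the change of model is +0.8 kcal/mol. Taking the 345 counted steps of the class together, the same change of model shifts the barrier by +0.7 kcal/mol in the median, and by +0.5 kcal/mol to +0.9 kcal/mol in eight of ten; this step belongs to those counted and lies within that span. If a further step of this class is in question, the estimate of the barrier in the SMD model of acetonitrile is the value in the conductor-like model of acetonitrile plus 0.7 kcal/mol; that estimate has a margin of 0.2 kcal/mol (so far does the span reach from its median); what the margin covers is the shift's spread among the counted steps, not a model's error. For the step at hand, 12.0 kcal/mol plus 0.7 kcal/mol gives 12.7 kcal/mol, while the SMD model of acetonitrile gives 12.8 kcal/mol, and that leaves 0.1 kcal/mol, inside the margin; had nothing been added, 0.8 kcal/mol would lie between the two.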